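`CC1(C)C[C:7](=[O:4])c2ccc(-c3cccc(C#N)c3)cc21.[FeH2:9]<-1<-2(<-[C-]#[O+])<-[NH:1](CC[P:3]2(C)C)CC[P:6]1(C)C`

This is the step you asked about, how much energy an iron hydride needs to hand H9a to a ketone: `CC1(C)C[C:7](=[O:4])c2ccc(-c3cccc(C#N)c3)cc21.[FeH2:9]<-1<-2(<-[C-]#[O+])<-[NH:1](CC[P:3]2(C)C)CC[P:6]1(C)C>>CC1(C)C[C@@H:7]([O-:4])c2ccc(-c3cccc(C#N)c3)cc21.[FeH+:9]<-1<-2(<-[P:3](C)(CC[NH:1]1CC[P:6]2(C)C)C)<-[C-]#[O+]`. OrbMol v2 (a neural network potential) produced coordinates and energies. Read the drawing from the far end of the organic partner. A cyano group sits on a benzene ring, and a single bond joins that ring to a second benzene ring. The second ring is fused to a five-membered ring, which holds a carbon with a pair of methyl groups, a methylene group, and C7, doubly bonded to O4. Now cross over to the metal partner. Fe9 carries H9a and H9b, and it also carries N1, which bears H1, with an ethylene link running from N1 to P3 and another running from N1 to P6. The ligands of Fe9 at the start include carbon monoxide and an amine pincer with two dimethylphosphino arms. The two drawn molecules lie together as one complex at the start. The drawing shows a hydride transfer from iron to a carbonyl carbon, which gives an ion pair. As drawn, C7-H9a forms, and Fe9-H9a breaks.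

The forecaster was given the structures, the type of step, the method and a remark on the start, but no number. The forecaster reasoned that H9a and H9b, opposite each other on Fe9, weakened each other's hold on the metal, and that an electron-rich iron backed by basic phosphorus arms made H9a very hydridic, which promised an easy transfer. It took H1 on N1 as a hydrogen-bond donor to O4, steadying the growing negative charge, and therefore pictured an outer-sphere path with the ketone never attached to iron. It judged the ketone, held in its five-membered ring, fairly open, with the gem-dimethyl group too remote to hinder C7 and the remote cyano group making C7 somewhat more electrophilic. The main cost, it thought, was charge separation in the gas phase, with nothing around the pair to carry the charge. Against that it set the alkoxide staying tightly held to the cationic iron fragment through H1, and the vacant site opposite H9b being steadied by that strongly donating hydride, and it settled on a mildly uphill step. An uphill step, it reasoned, had a somewhat late saddle point, with Fe9-H9a well stretched and C7-H9a already far along.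

Now for what the calculation found. OrbMol v2 imitates ωB97M-V/def2-TZVPD, and a small network taught at that level on similar steps corrected its electronic energies. The complex was taken as a singlet throughout. Gas-phase electronic energy is meant, counted from the first minimum. The answer to your question is an 8.0 kcal/mol barrier. The barrier is counted from a single arrangement and conformer of the partners, and a lower one is not ruled out. On the barrier the forecaster gave 11.0 kcal/mol, which is 3.0 kcal/mol too high. The end lies 6.3 kcal/mol above the start; for end minus start the guess stood at 6.0 kcal/mol, 0.3 kcal/mol too low. One barrier of the step, forward or back, is near the method's error. The electronic energies include no zero-point energy, and a hydrogen moves in this step.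

Turn next to the atoms in motion. C7-H9a is 1.57 Å at the top of the barrier; for C7-H9a at the transition state the guess stood at 1.55 Å, 0.02 Å too short. At the top of the barrier Fe9-H9a stands at 1.66 Å; on Fe9-H9a in the transition state the forecaster named 1.73 Å, which is 0.07 Å too long. At the top of the barrier O4···H1 reads 1.98 Å, and at the top of the barrier N1-H1 stands at 1.03 Å. O4-C7 is 1.25 Å at the top of the barrier, and Fe9-H9b is 1.54 Å at the top of the barrier. Fe9-P6 stands at 2.20 Å at the top of the barrier, and at the top of the barrier Fe9-P3 comes to 2.18 Å. Bond lengths at the start and the end are left out, as too few were checked. The drawing omits it, but at the end H9a is still held by Fe9 as well. H1 stays on N1, and at the end it holds O4 in an ion pair, and its own move was not followed.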